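Start at the reactant end, with every bond still as drawn. The molecule is `C=[C:7](/[N:3]=C/N)[C:4](N)=O`. C7 is the inner carbon of a terminal alkene. It bears two substituents: the imine nitrogen N3, which continues into an amidine-like chain ending in an amino group, and the amide carbon C4 with its oxygen and its own amino group. N3 and C4 are both attached to C7 and are not attached to each other.

The product is `C=[C-:7]/[N+:3](C=[NH2+])=[C:4](\N)[O-]`. Here C4 sits on N3, and C7 keeps only its alkene partner and N3. The drawing places formal charges on four atoms: negative on C7 and on the amide oxygen, positive on N3 and on the terminal nitrogen of the chain. Reading one drawing against the other, C4-N3 forms and C4-C7 breaks. The amide group moves from carbon to the neighbouring nitrogen, and the reacting atoms C7, N3 and C4 make a ring of three atoms at the transition state.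

What has to be known about such a shift? How high does the energy go? Where along the bond changes is the top? How far has each of the two bonds come at that top? Does the path pass through any resting place on the way?

Any answer needs conventions, so these are fixed now. For the energies, barriers are counted from the minimum at the reactant end of the path; unless something else is named they are given in electronic energy, in the gas phase, at B3LYP-D3(BJ)/def2-SVP. For the electronic descriptors, the charges are IAO charges and the bond orders are of Wiberg's kind, in the IAO basis.

The question of a resting place is taken up next, and the path runs in one stage.

Now to a point in the middle of the stretch. What matters there is how close C4 stands to N3, how much of its link to C7 remains, and what that arrangement costs. In the computed path, at 50% of the stretch of the path in which the bonds change the electronic energy at B3LYP-D3(BJ)/def2-SVP in the gas phase is 77.1 kcal/mol above the minimum at the reactant end of the path, with C4-N3 at 1.57 Å (bond order 0.64), C4-C7 at 1.75 Å (0.61).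

Is that already the top? On the location of the saddle, the transition state lies at 56% of the stretch of the path in which the bonds change. A sceptic then asks how this place is to be classed, and judged by how far the bond changes have come, the transition state is late. As to the two bonds there, at the transition state, C4-C7 is less advanced than C4-N3.

The height itself is the next thing to pin down. The calculation finds a 77.9 kcal/mol barrier in electronic energy above the minimum at the reactant end of the path at B3LYP-D3(BJ)/def2-SVP in the gas phase. One functional alone is thin ground for such a number, and a second treatment on the same geometry yields a 78.5 kcal/mol barrier in electronic energy above the minimum at the reactant end of the path at ωB97M-V/def2-TZVP//B3LYP-D3(BJ)/def2-SVP in the gas phase.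

What remains is the far side of the saddle. The things to look at are the distance from C4 to C7, the bond order that is left in it, the state of the link from C4 to N3, and the energy of a structure that the drawing shows with four formal charges. Beyond the saddle, at 75% of the stretch of the path in which the bonds change the electronic energy at B3LYP-D3(BJ)/def2-SVP in the gas phase is 72.2 kcal/mol above the minimum at the reactant end of the path, with C4-N3 at 1.48 Å (bond order 0.84), C4-C7 at 2.11 Å (0.16).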